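`CS[c:1]1o[cH:2][cH:6][cH:3]1.c1csc([CH:8]=[O:9])c1`

A methylthio group sits on C1, next to the oxygen of a furan ring. C2, on the other side of that oxygen, carries a hydrogen. In the aldehyde, the carbon C8 carries a hydrogen and a thiophene ring, and O9 is the carbonyl oxygen. The step as drawn is `CS[c:1]1o[cH:2][cH:6][cH:3]1.c1csc([CH:8]=[O:9])c1>>CS[C@:1]12O[C@H:2]([CH:6]=[CH:3]1)[O:9][C@@H:8]2c1cccs1`.

The step drawn here, read from left to right, is a hetero-Diels-Alder reaction of a diene with a heterodienophile.

Which part does each molecule supply? The furan supplies the chain of four carbons C1, C3, C6 and C2, with double bonds at C1-C3 and C6-C2. The aldehyde supplies its carbon-oxygen double bond, C8-O9.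

Which bonds are new on the product side? C1-C8 forms, joining the two carbons, and C2-O9 forms, joining the furan carbon to the aldehyde oxygen.

What becomes of the double bonds of the two reactants? C1-C3 drops to a single bond, C6-C2 drops to a single bond, and C8-O9 drops to a single bond. C3-C6 rises to a double bond.

What is the product? It is one bicyclic molecule. The furan oxygen bridges C1 and C2, and C1, C3, C6, C2, O9 and C8 make up a ring of six atoms. C1 bears oxygen and sulfur, and C2 bears two oxygens.

Each reaction energy is taken between the separate, relaxed molecules of the two sides; the comparison is of electronic energies in the gas phase; the geometries come from B3LYP-D3(BJ)/def2-SVP and stay the same at both levels.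

This step's reaction energy reads 9.7 kcal/mol at B3LYP-D3(BJ)/def2-SVP and 14.9 kcal/mol at B3LYP-D3(BJ)/def2-TZVP; that is a shift of +5.2 kcal/mol.

For this class (648 counted steps), the median shift is +6.6 kcal/mol and eight of ten fall between +4.2 kcal/mol and +7.8 kcal/mol; among those counted, this step lies inside that span.

With a further step of this class in hand, the class's rule gives that step's reaction energy at B3LYP-D3(BJ)/def2-TZVP as the one at B3LYP-D3(BJ)/def2-SVP plus 6.6 kcal/mol, allowing 2.4 kcal/mol, that span's farthest reach from its median; such a margin covers the move from one level to the other and says nothing of the error left at the second.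

This step by the rule: 9.7 kcal/mol plus 6.6 kcal/mol comes to 16.3 kcal/mol; at B3LYP-D3(BJ)/def2-TZVP the calculation gives 14.9 kcal/mol; the two values lie 1.4 kcal/mol apart, inside the margin. This step's reaction energy is better taken from ωB97M-V/def2-TZVP, which on the same geometries gives +4.2 kcal/mol.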